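Notes on one step. What the forecaster saw: the two structures, the bonds that change, the level, the medium and the question asked. What it did not see: any number of the calculation, so no energy, no length and no bond order. The step as drawn is `CCC[C:1](=[O:2])[CH2:7][Si:6](C)(C)C>>CCC[C:1]([O:2][Si:6](C)(C)C)=[CH2:7]`. The step drawn here, read from left to right, is a 1,3-shift of a silyl group from carbon to oxygen.

Reading the drawing, left side. C1 is a carbonyl carbon: it carries O2 by a double bond, a propyl chain, and C7. C7 is a methylene carbon bearing Si6, and Si6 has three methyl groups besides C7. Right side: Si6, with the same three methyl groups, is bonded to O2, and C7 has become a methylene end joined to C1 by a double bond. The propyl chain stands on C1 on both sides. So one bond forms, Si6-O2, and one breaks, Si6-C7. C1-O2 drops to a single bond, and C7-C1 rises to a double bond.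

Now the forecast. The forecaster pictured a tight ring of Si6, C7, C1 and O2 at the transition state. It pictured silicon as roughly pentacoordinate there, and mistakenly put the leaving carbon and the arriving oxygen on opposite sides, though such a ring holds them next to each other on silicon. The forecaster reasoned that silicon's ability to accept a fifth ligand would hold the barrier down, but that the tight ring would still exact a price. It thought that the oxygen lone pair would have to reach silicon while the bond to C7 stretched, and that this would fix the height of the barrier. The forecaster guessed a figure for the barrier from these two pulls. On the lengths, the forecaster expected Si6-C7 to be clearly stretched and still partly bonded. It expected Si6-O2 to be noticeably longer than a normal single bond. The forecaster reasoned that both partial bonds would be of comparable development, with silicon between its two partners. It concluded that the transition state should be roughly midway, in a word central.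

Now the calculation, and the height of the climb comes up before anything else. Energies are given in electronic energy at ωB97M-V/def2-TZVP//B3LYP-D3(BJ)/def2-SVP in the gas phase, unless something else is named, and a barrier is counted from the minimum at the reactant end of the path. The shift of Si6 from C7 to O2 costs a 30.6 kcal/mol barrier in electronic energy above the minimum at the reactant end of the path at ωB97M-V/def2-TZVP//B3LYP-D3(BJ)/def2-SVP in the gas phase. The blind forecast of 33.0 kcal/mol for the barrier in electronic energy above the minimum at the reactant end of the path at ωB97M-V/def2-TZVP//B3LYP-D3(BJ)/def2-SVP in the gas phase came out 2.4 kcal/mol too high. Past the saddle point the path ends at the product, and the calculation gives a reaction energy in electronic energy between the minima at the two ends of the path at ωB97M-V/def2-TZVP//B3LYP-D3(BJ)/def2-SVP in the gas phase that comes to -9.0 kcal/mol. What lies between the two ends? The path runs in one stage.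

How far does the bond to carbon stretch? The starting structure has Si6-C7 at 1.92 Å at the reactant end of the path. The saddle point then has Si6-C7 at 2.30 Å at the transition state. The forecast of 2.25 Å for Si6-C7 came out 0.05 Å too short, which counts as a hit. On the oxygen side the optimised structure has Si6-O2 at 1.98 Å. The forecast of 2.05 Å for Si6-O2 came out 0.07 Å too long, which counts as a hit. Next comes Si6-O2 at 1.70 Å at the product end of the path.

Now the bonding itself at the saddle point. Here the bond orders are of Wiberg's kind, in the IAO basis and the charges are IAO charges, at B3LYP-D3(BJ)/def2-SVP. The two bonds to silicon come out with an Si6-O2 bond order of 0.41 at the transition state and an Si6-C7 bond order of 0.36. The remaining two bonds carry a C7-C1 bond order of 1.38 and a C1-O2 bond order of 1.37.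

What about the charges, from the start of the path to the saddle point? One pair runs from O2 with a charge of -0.43 e at the reactant end of the path to O2 with a charge of -0.51 e at the transition state. The second pair is Si6 with a charge of 1.12 e at the reactant end of the path and Si6 with a charge of 1.20 e at the transition state. Then come C7 with a charge of -0.57 e at the reactant end of the path and C7 with a charge of -0.54 e at the transition state.

How far along is each bond? Si6-O2 stands at 53% of its change in bond order, and Si6-C7 stands at 55% of its change in bond order. At the transition state, Si6-C7 and Si6-O2 are about equally far along. On average the two forming and breaking bonds stand at 54% of their change in bond order at the transition state, and the calculation assigns a synchronicity of 0.98 at the transition state. As for the position of the transition state on the path, the blind forecast that the transition state would be central holds: this is a central transition state.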